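`O=[C:1]=[CH:6]C(F)(F)F.CC(C)[CH:7]=[O:2]`

The bonds we want on the board are C6-C7, C1-O2, C6-C1 and C7-O2, and the reaction as drawn carries their labels: `O=[C:1]=[CH:6]C(F)(F)F.CC(C)[CH:7]=[O:2]>>CC(C)[C@H:7]1[C@H:6](C(F)(F)F)[C:1](=O)[O:2]1`. Let us read it from left to right. C6-C7 forms and C1-O2 forms. C6-C1 drops to a single bond and C7-O2 drops to a single bond. In the drawing no bond breaks outright. C6 carries the trifluoromethyl group, C7 carries the isopropyl group, and C1 keeps its other oxygen. The product, `CC(C)[C@@H]1OC(=O)[C@H]1C(F)(F)F`, holds a ring of four atoms. As drawn, from left to right, this step is a [2+2] cycloaddition of a ketene with a carbonyl compound to a beta-lactone.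

Now we write our questions on the board. How high is the climb to the saddle point? From which starting point do we count it? What becomes of the number when we change the level or the medium? And where does the step lead?

A barrier is a difference between two energies, so it needs a top and a bottom, and one saddle point can be quoted as several numbers, all of them correct. We fix our convention: the level is ωB97M-V/def2-TZVP//B3LYP-D3(BJ)/def2-SVP in the gas phase and the energies are given in electronic energy, unless something else is named; a barrier is counted from the separated molecules. The climb to the saddle point comes out as a barrier of 21.3 kcal/mol in electronic energy above the separated molecules at ωB97M-V/def2-TZVP//B3LYP-D3(BJ)/def2-SVP in the gas phase.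

Now the bottom of that difference. The two molecules can also stay together in a minimum with neither new bond made. That minimum lies at the reactant end of the path, and it gives us a second place to start the count. The same saddle point also carries a barrier of 26.8 kcal/mol in electronic energy above the complex of the two partners at ωB97M-V/def2-TZVP//B3LYP-D3(BJ)/def2-SVP in the gas phase. How far apart do the two starting points lie where the geometries were optimised? Counted from the complex of the two partners the barrier in electronic energy at B3LYP-D3(BJ)/def2-SVP in the gas phase is 8.9 kcal/mol higher than counted from the separated molecules. Keep basis-set superposition in mind: with a double-zeta basis, partners that sit close use each other's basis functions, so the complex and the saddle point both come out a few kcal/mol too low relative to the separated molecules.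

Next we keep every geometry as it stands and change only the level that prices it. Side by side, the barrier in electronic energy above the separated molecules in the gas phase, always with the saddle point and the minima on both sides as optimised at B3LYP-D3(BJ)/def2-SVP, comes to 17.4 kcal/mol at B3LYP-D3(BJ)/def2-SVP, 20.1 kcal/mol at M06-2X/6-31G(d), 15.2 kcal/mol at PBE0-D3(BJ)/def2-SVP, 17.2 kcal/mol at PBE0-D3(BJ)/def2-TZVP and 21.3 kcal/mol at ωB97M-V/def2-TZVP. We can also take each shift against the geometry's own level, one at a time. In electronic energy in the gas phase, the change from B3LYP-D3(BJ)/def2-SVP to M06-2X/6-31G(d)//B3LYP-D3(BJ)/def2-SVP raises the barrier, counted from the separated molecules, by 2.7 kcal/mol. In electronic energy in the gas phase, the change from B3LYP-D3(BJ)/def2-SVP to PBE0-D3(BJ)/def2-SVP//B3LYP-D3(BJ)/def2-SVP lowers the barrier, counted from the separated molecules, by 2.2 kcal/mol. In electronic energy in the gas phase, the change from B3LYP-D3(BJ)/def2-SVP to PBE0-D3(BJ)/def2-TZVP//B3LYP-D3(BJ)/def2-SVP moves the barrier, counted from the separated molecules, by 0.2 kcal/mol, which counts as about the same.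

Last comes the medium, with two solvents and two continuum models of each. Going from the gas phase to a conductor-like polarizable continuum model of acetonitrile at B3LYP-D3(BJ)/def2-SVP, in electronic energy, moves the barrier, counted from the separated molecules, by 0.8 kcal/mol, which counts as about the same, and going from the gas phase to the SMD (solvation model based on density) continuum model of acetonitrile at B3LYP-D3(BJ)/def2-SVP, in electronic energy, lowers the barrier, counted from the separated molecules, by 1.6 kcal/mol. The second solvent comes next. Going from the gas phase to a conductor-like polarizable continuum model of toluene at B3LYP-D3(BJ)/def2-SVP, in electronic energy, moves the barrier, counted from the separated molecules, by 0.4 kcal/mol, which counts as about the same, and going from the gas phase to the SMD (solvation model based on density) continuum model of toluene at B3LYP-D3(BJ)/def2-SVP, in electronic energy, moves the barrier, counted from the separated molecules, by 0.4 kcal/mol, which counts as about the same.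

That leaves our final question: where does the step lead, once the ring is closed? The calculation has a reaction energy of -24.6 kcal/mol in electronic energy between the minima at the two ends of the path at B3LYP-D3(BJ)/def2-SVP in the gas phase. Beside it stands a reaction energy of -27.6 kcal/mol in electronic energy between the minima at the two ends of the path at ωB97M-V/def2-TZVP//B3LYP-D3(BJ)/def2-SVP in the gas phase.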